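`C[C@H:8]1[C:6](=[O:2])[CH2:1][CH:7]=[C:5]1c1ccccc1F>>C/[CH:8]=[C:5](\c1ccccc1F)[CH:7]=[CH2:1].[C-:6]#[O+:2]`

`C[C@@H:8]1[C:6](=[O:2])[CH2:1][CH:7]=[C:5]1C(=O)C(F)(F)F>>C/[CH:8]=[C:5](\C(=O)C(F)(F)F)[CH:7]=[CH2:1].[C-:6]#[O+:2]`

Each of the two reactions drawn here, read from left to right, is a cheletropic loss of carbon monoxide from a cyclic ketone to a diene.

What stays the same in the 2-fluorophenyl member and the trifluoroacetyl member is the ring: a five-membered cyclic ketone with one carbon-carbon double bond and one methyl group. In both, C6 is the carbonyl carbon, double-bonded to O2. Its ring neighbours are C8, which carries the methyl group and one hydrogen, and C1, a methylene carbon. C1 is joined to C7, C7 is double-bonded to C5, and C5 is joined to C8.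

The same bonds change in both reactions. C8-C6 and C1-C6 break, and no new bond joins two atoms that were apart. C8-C5 rises to a double bond, C7-C1 rises to a double bond, and C5-C7 drops to a single bond. C6-O2 rises to the triple bond of carbon monoxide, which is one product. The other is an open-chain diene running C1, C7, C5, C8, with the methyl group on C8.

The changed group sits on C5. The 2-fluorophenyl member has a benzene ring there, with fluorine on the carbon next to the point of attachment. The trifluoroacetyl member has a ketone carbonyl there, bearing a trifluoromethyl group. C5 breaks no bond itself, but its bonds to C7 and C8 both change order, and it is next to C8, one end of a breaking bond.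

The geometries come from the gas phase for both media; the barriers are given in electronic energy, all of them at B3LYP-D3(BJ)/def2-SVP; at 1.0 kcal/mol or less a gap counts as too close to call; both members' barriers are counted from the reactant at its lowest located minimum.

The barriers in the gas phase are 52.9 kcal/mol for the 2-fluorophenyl member and 51.5 kcal/mol for the trifluoroacetyl member; the gap is 1.4 kcal/mol, and the lower barrier is the trifluoroacetyl member's.

In a conductor-like polarizable continuum model of acetonitrile the barrier is 54.8 kcal/mol for the 2-fluorophenyl member and 53.7 kcal/mol for the trifluoroacetyl member; the trifluoroacetyl member's is the lower by 1.1 kcal/mol.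

The 2-fluorophenyl member's barrier moves by +1.9 kcal/mol from the gas phase to the conductor-like model of acetonitrile, the trifluoroacetyl member's by +2.2 kcal/mol: the gap (the trifluoroacetyl member's barrier less the 2-fluorophenyl member's) goes from -1.4 kcal/mol to -1.1 kcal/mol and so moves by 0.3 kcal/mol.

Among 320 counted pairs that 264 reactions of the class form, a single barrier moves by a median of 2.0 kcal/mol, the gap of a pair by a median of 0.3 kcal/mol, signs left aside; eight of ten gaps stay within 0.6 kcal/mol; among the 131 pairs with a called gap in the gas phase the order is the same in the conductor-like model of acetonitrile for 116, the other way round for none and too close to call for 15; the count takes in this pair too.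

For a further pair of this class, take the gap in the gas phase as the estimate of the gap in the conductor-like model of acetonitrile, usually to within 0.6 kcal/mol; against a gap's 0.3 kcal/mol, a barrier's own median move is 2.0 kcal/mol: twice as much or more; these numbers are on the change of medium alone, not on how true the continuum model is.

Here the gap moves by 0.3 kcal/mol, which is within the allowance of 0.6 kcal/mol; the trifluoroacetyl member has the lower barrier in the gas phase and in the conductor-like model of acetonitrile alike: the order holds.

How often such an estimate holds was counted on some computed cases of the class; for further cases it may hold less often.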